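Let us start with what the forecaster has in front of it: the two drawn molecules, the ring they close to, the list of bonds that change, and the method. What it lacks is any number from the calculation. On the board, partner A is `[CH2:8]=[N+:3]=[N-:2]`, which bears N2, N3 and C8, and partner B is `[CH2:5]=[C:9](C)[Si](C)(C)C`, which bears C5 and C9. In partner A the chain runs C8, N3, N2, with the formal positive charge on N3 and the formal negative charge on N2. In partner B the methylene end is C5, and C9 carries a methyl group and the trimethylsilyl group. The product `C[C@:9]1([Si](C)(C)C)[CH2:5][CH2:8][N:3]=[N:2]1` is a five-membered ring. C8-C5 forms and N2-C9 forms.

Now the reasoning from the structures alone. The forecaster reasoned that the alkene has no conjugating group to help the addition. It thought that the two substituents on C9 should put the barrier somewhat above that of a plain terminal alkene. The forecaster pictured C8 as the more nucleophilic end of its molecule and C5 as the open end of the alkene, so the contact C8-C5 was expected to be the tighter of the two at the saddle point. The contact N2-C9 was expected to be the longer one, since the forecaster thought that the substituents at C9 and the electronic preference would both keep it back. The forecaster judged that both new contacts would still stand beyond their final lengths and that the multiple bonds would be only partly reorganised, so it expected an early transition state.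

We turn to the calculation, geometry first. At the carbon-carbon contact the optimised saddle point has a C8-C5 distance of 2.21 Å at the transition state, against a C8-C5 distance of 1.53 Å at the product end of the path. The blind forecast of 2.25 Å for C8-C5 at the transition state is 0.04 Å longer than the calculated value and counts as a hit. At the other contact we find an N2-C9 distance of 2.39 Å, and the finished ring has an N2-C9 distance of 1.49 Å at the product end of the path. On that distance, the blind forecast of 2.55 Å for N2-C9 at the transition state is 0.16 Å longer than the calculated value.

How far have the bonds come? A word on definitions: bond orders are Wiberg bond orders in the IAO basis and charges are IAO charges, at B3LYP-D3(BJ)/def2-SVP. Then C8-C5 stands at 37% of its change in bond order at the transition state, and N2-C9 stands at 26% of its change in bond order. For the pair as a whole, the two forming bonds have made 31% of their change in bond order on average. Inside the two partners the calculation shows a C8-N3 bond order of 1.30, a C5-C9 bond order of 1.58 and an N3-N2 bond order of 2.28. As for the course of the path, along the path the bonds change in one stage, and its saddle point has a synchronicity of 0.83 at the transition state. Where does that put the saddle point between the two ends? The blind forecast that the transition state would be early holds: the saddle point is early.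

What does it cost to get there? Before any energy goes on the board, the convention: the level is PBE0-D3(BJ)/def2-TZVP//B3LYP-D3(BJ)/def2-SVP in the gas phase and the energies are given in electronic energy, unless something else is named; a barrier is counted from the separated molecules. We split the climb into the bending of each partner and what they get back from each other. The 18.1 kcal/mol of electronic energy to distort partner A, the 6.5 kcal/mol of electronic energy to distort partner B and the electronic interaction energy of -14.3 kcal/mol between them add up to the barrier of 10.3 kcal/mol in electronic energy above the separated molecules at B3LYP-D3(BJ)/def2-SVP in the gas phase. For the ring closure as a whole the computed result is a -41.0 kcal/mol reaction energy in electronic energy between the separate, relaxed molecules of the two sides at PBE0-D3(BJ)/def2-TZVP//B3LYP-D3(BJ)/def2-SVP in the gas phase. With the bigger basis we arrive at a barrier in electronic energy above the separated molecules at PBE0-D3(BJ)/def2-TZVP//B3LYP-D3(BJ)/def2-SVP in the gas phase that comes to 11.9 kcal/mol. Set against that number, the blind forecast of 18.0 kcal/mol for the barrier in electronic energy above the separated molecules at PBE0-D3(BJ)/def2-TZVP//B3LYP-D3(BJ)/def2-SVP in the gas phase lies 6.1 kcal/mol over the calculated value.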